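Take `C[C:6]#[C:2]C.C1CC1O[BH:9]OC1CC1>>C/[C:6](=[CH:2]\C)[B:9](OC1CC1)OC1CC1` and name the bonds that have to be made and broken: C6-B9 forms, C2-H9 forms, and B9-H9 breaks. As drawn, from left to right, this step is a hydroboration of an alkyne by a free monomeric borane, boron and hydrogen adding to one side over four centres. What are the two molecules you start from? The alkyne is `C[C:6]#[C:2]C`, a chain of four carbons with the triple bond between C6 and C2 in the middle. Each of those two carbons carries one methyl group. The borane is `[BH:9](OC1CC1)OC1CC1`. What does B9 carry? It has H9 and two oxygens, and each oxygen leads on to a three-membered carbon ring, a cyclopropyl group. And the product, `C/[CH:2]=[C:6](\C)[B:9](OC1CC1)OC1CC1`? It is an alkene: C6-C2 is a double bond there, C6 bears B9 beside its methyl group, and C2 bears the former H9 beside its methyl group. As drawn, you find B9 and H9 on one side of that double bond and the two methyl groups on the other. Barriers from the separated molecules, in electronic energy, in the gas phase, on geometries optimised at B3LYP-D3(BJ)/def2-SVP. +5.2 kcal/mol: by so much this step's barrier moves from B3LYP-D3(BJ)/def2-SVP, 26.9 kcal/mol, to B3LYP-D3(BJ)/def2-TZVP, 32.1 kcal/mol. The 67 steps of its class computed alike show +4.1 kcal/mol in the median for that change, eight of ten between +3.5 kcal/mol and +5.6 kcal/mol: this step lies inside that span. For a next step computed alike expect the barrier at B3LYP-D3(BJ)/def2-TZVP within 1.5 kcal/mol of its barrier at B3LYP-D3(BJ)/def2-SVP plus the class's median: the sum lay that near in eight of ten or more of the steps counted. Taken as it is, this step's barrier at B3LYP-D3(BJ)/def2-SVP misses the one at B3LYP-D3(BJ)/def2-TZVP by 5.2 kcal/mol; once the median is added the distance is 1.1 kcal/mol (the sum: 31.0 kcal/mol): within the allowance. The 67 steps counted do not include this step.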